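At the reactant end of the path no bond has changed yet, and the molecule is what the left side of the drawing shows. The step as drawn is `COC(=O)[C:5]1=[CH:7]CCC[C@H:9]1[N:3]=[N+:4]=[N-:8]>>COC(=O)[C:5]1=[CH:9]CCC[C@@H:7]1[N:8]=[N+:4]=[N-:3]`.

Read the left side atom by atom. The carbocycle is a six-membered ring with one double bond, and an ester group hangs on one of the two alkene carbons. That carbon is C5, and its double-bond partner C7 carries one hydrogen. C5 also has a single bond to C9, the ring carbon that carries the azide group and one hydrogen. Between C7 and C9 the ring runs through three methylene groups. The azide is a chain of three nitrogens: N3 sits on C9, N4 is the middle atom with the formal plus charge, and N8 is the end atom with the formal minus charge. Read from N8 through N4, N3, C9 and C5 to C7, the atoms make one unbroken chain of six, and its two ends are the atoms that must join.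

On the right side, C7 carries the azide group, with N8 as the attached atom and N3 as the free end. C9 now stands in the double bond to C5, and the ester group stays on C5. So N8-C7 forms and N3-C9 breaks. C5-C7 drops to a single bond and C9-C5 rises to a double bond. The drawing writes N3-N4 and N4-N8 as double bonds on both sides.

As drawn, from left to right, this step is a [3,3]-sigmatropic shift of an allylic azide (Winstein rearrangement). The two sides of this step are mirror images of one molecule, which a drawing without stereo marks does not show: the step is degenerate.

What follows is electronic energy at B3LYP-D3(BJ)/def2-SVP in the gas phase wherever nothing else is named, with each barrier counted from the minimum at the reactant end of the path. The bond orders are of Wiberg's kind, in the IAO basis.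

The pair to watch is N8-C7 and N3-C9. In the calculation, at 1% of the stretch of the path in which the bonds change the electronic energy at B3LYP-D3(BJ)/def2-SVP in the gas phase is 8.1 kcal/mol above the minimum at the reactant end of the path, with N8-C7 at 2.71 Å (bond order 0.03), N3-C9 at 1.55 Å (0.85).

Where does the transition state lie? The transition state lies at 50% of the stretch of the path in which the bonds change. The calculation finds a barrier in electronic energy above the minimum at the reactant end of the path at B3LYP-D3(BJ)/def2-SVP in the gas phase that comes to 24.0 kcal/mol. Beside it stands a barrier in electronic energy above the minimum at the reactant end of the path at ωB97M-V/def2-TZVP//B3LYP-D3(BJ)/def2-SVP in the gas phase that comes to 26.4 kcal/mol.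

How far have the forming and breaking bonds come at that point? The two forming and breaking bonds have made 50% of their change in bond order at the transition state, on average: by that measure (under 40% early, over 60% late) it is central; where it lies on the way, in per cent of the stretch, is another measure.

Do N3-C9 and N8-C7 change together, or one after the other? Along the path N8-C7 lags behind N3-C9. N3-C9 is half changed at 38% of the stretch of the path in which the bonds change, and N8-C7 is half changed at 62% of that stretch. The path runs in one stage.

Look again at N8 on C7 and N3 on C9. Then, at 75% of the stretch of the path in which the bonds change the electronic energy at B3LYP-D3(BJ)/def2-SVP in the gas phase is 18.4 kcal/mol above the minimum at the reactant end of the path, with N8-C7 at 1.82 Å (bond order 0.63), N3-C9 at 2.42 Å (0.12).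

The point at 75% of that stretch is not the path's end: its energy stands 18.5 kcal/mol above the minimum at the product end of the path. The step carries a -0.1 kcal/mol reaction energy in electronic energy between the minima at the two ends of the path at B3LYP-D3(BJ)/def2-SVP in the gas phase.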